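The forecaster saw the drawn structures, the list of bonds that change, and the kind of calculation to come. It saw no energy, no length and no bond order. The starting molecule is `C[CH2:7][O:4][CH2:5]C=O`, an ether whose oxygen O4 carries an ethyl group on one side and, on the other, a methylene carbon bonded to an aldehyde group. With labels the step reads `C[CH2:7][O:4][CH2:5]C=O>>C[CH:7]=[O+:4][CH:5]=C[O-].[H][H]`.

What has to happen? C7 and C5 are the two carbons bonded to O4. C7-H7 breaks, C5-H5 breaks, and H7-H5 forms, so a molecule of hydrogen leaves. What remains is drawn as `C[CH:7]=[O+:4][CH:5]=C[O-]`, with a positive formal charge on O4 and a negative one on the oxygen that was the aldehyde's. The atoms C7, O4, C5, H5 and H7 close a ring of five at the transition state.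

How high would the barrier be? The forecaster reasoned that two carbon-hydrogen bonds are given up for a single bond between the hydrogens. It reasoned further that the product carries separated charges with nothing around it to steady them. The reaction should therefore run steeply upward in energy, and the barrier was expected to lie above the energy of the product. The forecaster thought that the methyl group on C7 and the aldehyde group next to C5 would help somewhat. It expected this step to be among the costliest open to a closed-shell organic molecule.

Where on the path would the saddle point lie? The forecaster argued that a product so much above the reactant should lend its look to the transition state. Both carbon-hydrogen bonds were expected to be stretched, and the bond between the hydrogens should already be largely made. The forecaster pictured that bond as moderately longer than in free hydrogen.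

Now the geometry from the calculation. C7-H7 starts from a C7-H7 distance of 1.11 Å at the reactant end of the path, and C5-H5 from a C5-H5 distance of 1.11 Å. The saddle point shows lengths of 0.87 Å for H7-H5 and 1.79 Å for C7-H7 and 1.80 Å for C5-H5 at the transition state. The hydrogen molecule ends with an H7-H5 distance of 0.77 Å at the product end of the path.

How far have the bonds changed there? A word on the measures: charges are IAO charges and bond orders are Wiberg bond orders in the IAO basis, at B3LYP-D3(BJ)/def2-SVP. By that count the three forming and breaking bonds have made 74% of their change in bond order on average at the transition state, and at the transition state, H7-H5, C7-H7 and C5-H5 are about equally far along. The calculation also gives a synchronicity of 0.98 at the transition state. As for the course of events, along the path the bonds change in one stage. The bond from C7 to O4 has a bond order of 1.24 for C7-O4 at the transition state.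

What does the climb cost? The convention comes before the number: unless something else is named, an energy here is an electronic energy at ωB97M-V/def2-TZVP on geometries from B3LYP-D3(BJ)/def2-SVP in the gas phase, and a barrier is counted from the minimum at the reactant end of the path. The calculation gives a barrier of 78.3 kcal/mol in electronic energy above the minimum at the reactant end of the path at ωB97M-V/def2-TZVP//B3LYP-D3(BJ)/def2-SVP in the gas phase. For the step as a whole it gives a reaction energy of 73.1 kcal/mol in electronic energy between the minima at the two ends of the path at ωB97M-V/def2-TZVP//B3LYP-D3(BJ)/def2-SVP in the gas phase.

The guesses can now be taken one at a time. On the energy: the blind forecast of 75.0 kcal/mol for the barrier in electronic energy above the minimum at the reactant end of the path at ωB97M-V/def2-TZVP//B3LYP-D3(BJ)/def2-SVP in the gas phase came out 3.3 kcal/mol too low.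

On the place of the saddle point: the blind forecast that the transition state would be late holds: the saddle point is late.

On the new bond between the hydrogens: the blind forecast of 0.95 Å for H7-H5 at the transition state came out 0.08 Å too long, which counts as a hit.

On the bond leaving C7: the forecast of 1.50 Å for C7-H7 came out 0.29 Å too short.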